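Start with the diene `Cl/[CH:8]=[CH:9]/[CH:6]=[CH2:4]` and the aldehyde `Fc1ccc(C[CH:5]=[O:1])cc1`: the same two molecules stand at the head of all four paths. The carbonyl group of the aldehyde adds across the two ends of the diene, C4 and C8, and the chlorine stays on C8. What differs is which end of the diene meets which end of the carbonyl. On the meta paths, drawn as `Cl/[CH:8]=[CH:9]/[CH:6]=[CH2:4].Fc1ccc(C[CH:5]=[O:1])cc1>>Fc1ccc(C[C@H:5]2[CH2:4][CH:6]=[CH:9][C@H:8](Cl)[O:1]2)cc1`, C4-C5 forms and C8-O1 forms, and the chlorine-bearing carbon ends up on the ring oxygen. On the ortho paths, drawn as `Cl/[CH:8]=[CH:9]/[CH:6]=[CH2:4].Fc1ccc(C[CH:5]=[O:1])cc1>>Fc1ccc(C[C@H:5]2[C@@H:8](Cl)[CH:9]=[CH:6][CH2:4][O:1]2)cc1`, C8-C5 forms and C4-O1 forms, and the chlorine-bearing carbon ends up next to the carbon carrying the fluorobenzyl group.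

Each pairing comes as an endo path and an exo path, with the same bonds and products that differ in the drawn configuration at C5. Every product carries a six-membered ring holding O1. The old bonds shift as well: on the meta paths, C6-C9 rises to a double bond, C4-C6 and C9-C8 each drop to a single bond, and C5-O1 drops to a single bond. On the ortho paths the same atoms change the same way.

How far has each new bond come at each transition state? How high is each barrier? Does the meta pairing or the ortho pairing show the lower one, and within a pairing, does endo or exo?

For the progress of the bonds, charges are IAO charges and bond orders are Wiberg bond orders in the IAO basis, at B3LYP-D3(BJ)/def2-SVP. Take the exo meta path. C4-C5 has covered 50% of the way to its product bond order at the transition state of the exo meta path, and C8-O1 has covered 31% of the way to its product bond order. C4-C5 is further along than C8-O1 at the transition state of the exo meta path. In the calculation, the transition state of the exo meta path is central. For the energies, unless the sentence names something else, read every energy as electronic energy at ωB97M-V/def2-TZVP on geometries from B3LYP-D3(BJ)/def2-SVP in the gas phase and every barrier as measured from the separated molecules. This path has a barrier of 23.1 kcal/mol in electronic energy above the separated molecules at ωB97M-V/def2-TZVP//B3LYP-D3(BJ)/def2-SVP in the gas phase on the exo meta path.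

The endo meta path makes the same two new bonds. C4-C5 has covered 53% of the way to its product bond order at the transition state of the endo meta path, and C8-O1 has covered 26% of the way to its product bond order. At the transition state of the endo meta path, C8-O1 is less advanced than C4-C5, and the transition state of the endo meta path is early. The endo meta path has a barrier of 22.5 kcal/mol in electronic energy above the separated molecules at ωB97M-V/def2-TZVP//B3LYP-D3(BJ)/def2-SVP in the gas phase on the endo meta path.

Turn to the endo ortho path, where the new bonds are C8-C5 and C4-O1. C8-C5 has covered 46% of the way to its product bond order at the transition state of the endo ortho path, and C4-O1 has covered 39% of the way to its product bond order. Here the transition state of the endo ortho path is central. This path has a barrier of 23.6 kcal/mol in electronic energy above the separated molecules at ωB97M-V/def2-TZVP//B3LYP-D3(BJ)/def2-SVP in the gas phase on the endo ortho path.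

The exo ortho path makes the same pair of bonds. C8-C5 has covered 45% of the way to its product bond order at the transition state of the exo ortho path, and C4-O1 has covered 39% of the way to its product bond order. Here the transition state of the exo ortho path is central. This path has a barrier of 24.0 kcal/mol in electronic energy above the separated molecules at ωB97M-V/def2-TZVP//B3LYP-D3(BJ)/def2-SVP in the gas phase on the exo ortho path.

Now set the two meta paths side by side: the barrier in electronic energy above the separated molecules at ωB97M-V/def2-TZVP//B3LYP-D3(BJ)/def2-SVP in the gas phase of the endo meta path and that of the exo meta path lie 0.6 kcal/mol apart, which counts as about the same. The endo meta path and the exo meta path lie too close to name a winner.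

Across the pairings, the barrier in electronic energy above the separated molecules at ωB97M-V/def2-TZVP//B3LYP-D3(BJ)/def2-SVP in the gas phase on the endo ortho path, 23.6 kcal/mol, is higher than that on the endo meta path, 22.5 kcal/mol. From the endo meta path to the exo ortho path the barrier in electronic energy above the separated molecules at ωB97M-V/def2-TZVP//B3LYP-D3(BJ)/def2-SVP in the gas phase goes up by 1.5 kcal/mol, from 22.5 kcal/mol to 24.0 kcal/mol. Within the ortho pairing, the barrier in electronic energy above the separated molecules at ωB97M-V/def2-TZVP//B3LYP-D3(BJ)/def2-SVP in the gas phase on the endo ortho path, 23.6 kcal/mol, and that on the exo ortho path, 24.0 kcal/mol, are about the same. The whole series spans a range of 1.5 kcal/mol between the lowest and the highest value of the barrier in electronic energy above the separated molecules at ωB97M-V/def2-TZVP//B3LYP-D3(BJ)/def2-SVP in the gas phase in the series.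

The atom to check across the paths is O1, a partner in a new bond every time. On the meta side, O1 carries a charge of -0.46 e on O1 at the transition state of the exo meta path and a charge of -0.49 e on O1 at the transition state of the endo meta path. On the ortho side, O1 carries a charge of -0.44 e on O1 at the transition state of the endo ortho path and a charge of -0.44 e on O1 at the transition state of the exo ortho path.

Last come the products. The exo meta path comes to a reaction energy of -33.5 kcal/mol in electronic energy between the separate, relaxed molecules of the two sides at ωB97M-V/def2-TZVP//B3LYP-D3(BJ)/def2-SVP in the gas phase on the exo meta path. The endo meta path comes to a reaction energy of -31.2 kcal/mol in electronic energy between the separate, relaxed molecules of the two sides at ωB97M-V/def2-TZVP//B3LYP-D3(BJ)/def2-SVP in the gas phase on the endo meta path. The endo ortho path comes to a reaction energy of -29.2 kcal/mol in electronic energy between the separate, relaxed molecules of the two sides at ωB97M-V/def2-TZVP//B3LYP-D3(BJ)/def2-SVP in the gas phase on the endo ortho path. The exo ortho path comes to a reaction energy of -30.2 kcal/mol in electronic energy between the separate, relaxed molecules of the two sides at ωB97M-V/def2-TZVP//B3LYP-D3(BJ)/def2-SVP in the gas phase on the exo ortho path.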